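Student: What has to happen for `Cc1cc(-c2ncco2)c[c:5]([N:9]=[N+:8]=[N-:3])[n:2]1>>Cc1cc(-c2ncco2)c[c:5]2[n:9][n:8][n:3][n:2]12` to go from left to right?

Tutor: Begin with the bonds. N2-N3 has to be made, and it is the one bond drawn as new. N2 is the nitrogen inside the six-membered ring, and N3 is the outer end of the azide chain. No bond is drawn as broken. The chain runs from C5 through N9 and N8 to N3, and C5 stands right beside N2 in the ring, so closing N2-N3 ties the end of the chain back to the ring atom next to its own anchor. C5-N9, a single bond on the left, gains double-bond character on the right. The molecule on the right carries a new five-membered ring, fused to the six-membered one, and this new ring holds four nitrogens and one carbon. The methyl group and the five-membered ring with oxygen and nitrogen stand on the six-membered ring on both sides of the arrow. The step drawn here, read from left to right, is an azide-tetrazole ring closure.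

Now for the path itself. What follows is electronic energy at B3LYP-D3(BJ)/def2-SVP in the gas phase, with each barrier counted from the minimum at the reactant end of the path, wherever nothing else is named. The bond orders are of Wiberg's kind, in the IAO basis. Take the distance between N2 and N3, the pair to watch along the whole path. Once 4% of the stretch of the path in which the bonds change lies behind, the electronic energy at B3LYP-D3(BJ)/def2-SVP in the gas phase has come to 14.2 kcal/mol above the minimum at the reactant end of the path; N2-N3 measures 2.43 Å (bond order 0.10).

Where along the way does the transition state for closing N2-N3 lie? 46% of the stretch of the path in which the bonds change lies before the transition state. How high does that transition state stand? The calculation finds a barrier of 19.6 kcal/mol above the minimum at the reactant end of the path, in electronic energy at B3LYP-D3(BJ)/def2-SVP in the gas phase. Beside it stands a barrier of 19.5 kcal/mol above the minimum at the reactant end of the path, in electronic energy at ωB97M-V/def2-TZVP//B3LYP-D3(BJ)/def2-SVP in the gas phase. And how far has N2-N3 come at the transition state? Early or late is judged here by the bond order: the forming bond has come 35% of its way at the transition state (early under 40%, late over 60%), which makes it early; the place on the way, in per cent of the stretch, is a second measure. At what point along the stretch has N2-N3 made half of its change? N2-N3 has made half of its change by 60% of the stretch of the path in which the bonds change. The path runs in one stage.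

Past the transition state, return to N2 and N3, the same pair of atoms as at the start of our walk. Once 76% of the stretch of the path in which the bonds change lies behind, the electronic energy at B3LYP-D3(BJ)/def2-SVP in the gas phase has come to 14.1 kcal/mol above the minimum at the reactant end of the path; N2-N3 measures 1.67 Å (bond order 0.83). The path goes on beyond the point at 76% of that stretch: the energy there is still 15.4 kcal/mol above the minimum at the product end of the path. The step as a whole has a -1.3 kcal/mol reaction energy between the minima at the two ends of the path, in electronic energy at B3LYP-D3(BJ)/def2-SVP in the gas phase.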